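`CC[C:6]1=[CH:3][CH2:10][CH:11]=[C:4](C)[CH2:8]1>>CC[c:6]1[cH:3][cH:10][cH:11][c:4](C)[cH:8]1.[H][H]`

`COC(=O)O[C:6]1=[CH:3][CH2:10][CH:11]=[C:4](C)[CH2:8]1>>COC(=O)O[c:6]1[cH:3][cH:10][cH:11][c:4](C)[cH:8]1.[H][H]`

As drawn, from left to right, either reaction is a loss of dihydrogen from a cyclohexa-1,4-diene to an arene.

What stays the same in the ethyl member and the methoxycarbonyloxy member is the ring and every bond drawn as made or broken in it. Each reactant is a six-membered carbocycle with two ring double bonds, kept apart by two methylene carbons, and with one methyl substituent. In the labels of the drawing, C3 and C6 share one double bond and C4 and C11 the other; C8 and C10 are the methylene carbons, facing each other across the ring, and the methyl group stands on C4. Each methylene carbon supplies one hydrogen: the C8-H8 bond breaks, the H10-C10 bond breaks, and the H10-H8 bond forms. The one group that is changed stands on C6: an ethyl group in the ethyl member, a methoxycarbonyloxy group, joined to the ring through an oxygen atom, in the methoxycarbonyloxy member. C6 carries no hydrogen, and it takes part in none of those three bonds. It is joined directly to C8, so the changed group sits next to a reacting carbon; C10 lies further off, beyond C3. Each reaction gives dihydrogen and a benzene ring with the methyl group and the changed group on C4 and C6, with C8 between them.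

All barriers here are electronic energies in the gas phase; either member's barrier starts from the reactant at its lowest located minimum; gaps of 1.0 kcal/mol or less are left uncalled; no structure is optimised anew for either level: the geometries are those of B3LYP-D3(BJ)/def2-SVP.

At B3LYP-D3(BJ)/def2-SVP the calculation gives 46.8 kcal/mol for the ethyl member and 49.2 kcal/mol for the methoxycarbonyloxy member, a gap of 2.4 kcal/mol with the ethyl member as the lower.

The ethyl member comes to a barrier of 50.6 kcal/mol at ωB97M-V/def2-TZVP, the methoxycarbonyloxy member to one of 53.8 kcal/mol; the gap is 3.2 kcal/mol, and the lower barrier is the ethyl member's.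

With the change of level the ethyl member's barrier moves by +3.8 kcal/mol and the methoxycarbonyloxy member's by +4.6 kcal/mol; taken as the methoxycarbonyloxy member's barrier less the ethyl member's, the gap is +2.4 kcal/mol at B3LYP-D3(BJ)/def2-SVP and +3.2 kcal/mol at ωB97M-V/def2-TZVP, a move of 0.8 kcal/mol.

For the 107 pairs counted in this class, which 71 reactions make up, barriers move by 3.6 kcal/mol in the median, gaps by 0.2 kcal/mol, each taken without its sign; in eight of ten pairs the gap moves by 0.4 kcal/mol at most; counted over the 45 pairs whose gap is called at B3LYP-D3(BJ)/def2-SVP: the same order at ωB97M-V/def2-TZVP in 40, the other order in none, too close to call in 5; this pair is one of those counted.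

Where a further pair of the class comes in, carry the gap over from B3LYP-D3(BJ)/def2-SVP to ωB97M-V/def2-TZVP unchanged and allow 0.4 kcal/mol, which covers eight cases of ten; a single barrier is another matter: its median move, 3.6 kcal/mol, is at least twice the gap's, 0.2 kcal/mol; what is counted is how the change of level carries through a pair, not the error of either level.

The gap of this pair moves by 0.8 kcal/mol, which lies beyond the 0.4 kcal/mol of eight in ten; and the order stands: the lower barrier is the ethyl member's at B3LYP-D3(BJ)/def2-SVP and at ωB97M-V/def2-TZVP.

How often such an estimate holds was counted on some computed cases of the class; for further cases it may hold less often.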